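Look at the step as it is drawn on the board: `COC/[C:1](C)=[S+:5]/[O-:6].COC(=O)[CH:9]=[CH2:7]>>COC[C@@:1]1(C)[S:5][O:6][C@H:9](C(=O)OC)[CH2:7]1`. The forecaster thought first of the three-atom chain from C1 through S5 to O6 adding across the double bond between C7 and C9. The step drawn here, read from left to right, is a 1,3-dipolar cycloaddition of a sulfine (a thiocarbonyl oxide) to an alkene. Partner A is `COC/[C:1](C)=[S+:5]/[O-:6]`, which bears C1, S5 and O6, and partner B is `[CH2:7]=[CH:9]C(=O)OC`, which bears C7 and C9.

Read the drawing with me. In partner A, C1 carries a methyl group and a methoxymethyl group and stands double-bonded to S5. S5 bears the formal plus charge and O6 the formal minus charge. In partner B, C9 carries the ester group and C7 is the methylene end. What must happen? C1-C7 forms, O6-C9 forms, C1-S5 drops to a single bond, C7-C9 drops to a single bond, and a five-membered ring of C1, S5, O6, C9 and C7 closes. The methyl and methoxymethyl groups stay on C1, and the ester group stays on C9.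

So which end should meet which? The forecaster reasoned that the two groups on C1 would release electron density and make C1 the nucleophilic end of the dipole. It expected the ester group to polarise the double bond of partner B, so that C7 would be the electrophilic site. The forecaster pictured C1 reaching for C7 with the negatively charged O6 closing onto C9 later in the motion. It concluded that C1-C7 should be the shorter of the two forming distances at the transition state and O6-C9 the longer.

And the height of the climb? The forecaster argued that the groups on C1 would hamper the approach somewhat. It judged that negative character building on C9 would be awkward while O6 was still approaching. The forecaster concluded that both effects would add to the barrier.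

How should the transition state look? The forecaster pictured one forming bond well along at that point and the other only begun. It concluded that the transition state should be central.

Now turn to the calculation, and take the motion at the top of the path to begin with. The transition state has a single imaginary frequency of 390i cm-1. C1-C7 makes up 62% of the stretching of the two forming bonds in the imaginary mode, and O6-C9 makes up 38% of the stretching of the two forming bonds in the imaginary mode. What of the path as a whole? Along the path the bonds change in one stage.

Next come the lengths, one contact at a time. Begin with the carbon-carbon contact. The path ends with a C1-C7 distance of 1.54 Å at the product end of the path, and its transition state has a C1-C7 distance of 2.12 Å at the transition state. The forecast of 2.20 Å for C1-C7 came out 0.08 Å too long, which counts as a hit.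

Where does the carbon-oxygen contact stand? You find an O6-C9 distance of 1.43 Å at the product end of the path at the end of the path, and the optimised structure at the top has an O6-C9 distance of 2.24 Å at the transition state. The forecast of 2.45 Å for O6-C9 came out 0.21 Å too long.

You need one definition for the next question: by bond order is meant the Wiberg bond order in the IAO basis, by charge the IAO charge, at B3LYP-D3(BJ)/def2-SVP. How far have the two new bonds come? At the transition state you read a bond order of 0.45 for C1-C7 at the transition state and a bond order of 0.29 for O6-C9. Around the rest of the ring you read a bond order of 1.22 for C1-S5, a bond order of 1.47 for C7-C9 and a bond order of 1.17 for S5-O6. C1-C7 has covered 46% of the way to its product bond order, and O6-C9 has covered 31% of the way to its product bond order. On average the two forming bonds stand at 38% of their change in bond order. The blind forecast that the transition state would be central does not hold: this is an early transition state.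

Now the energies. Energies are given in electronic energy at ωB97M-V/def2-TZVP//B3LYP-D3(BJ)/def2-SVP in the gas phase, unless something else is named, and a barrier is counted from the complex of the two partners. What does it take to bend the two partners into that geometry? The electronic distortion energy of partner A at B3LYP-D3(BJ)/def2-SVP in the gas phase, 18.7 kcal/mol, is larger than that of partner B, 7.9 kcal/mol. Paying back against that cost stands an electronic interaction energy of -17.5 kcal/mol between the two distorted partners at the transition state at B3LYP-D3(BJ)/def2-SVP in the gas phase.

What of the two ends of the path? Between them lies a reaction energy of -21.8 kcal/mol in electronic energy between the minima at the two ends of the path at ωB97M-V/def2-TZVP//B3LYP-D3(BJ)/def2-SVP in the gas phase.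

How high is the climb, then? A first answer comes with a 9.0 kcal/mol barrier in electronic energy above the separated molecules at B3LYP-D3(BJ)/def2-SVP in the gas phase. The second answer from the calculation is a 27.8 kcal/mol barrier in electronic energy above the complex of the two partners at ωB97M-V/def2-TZVP//B3LYP-D3(BJ)/def2-SVP in the gas phase. The blind forecast of 16.0 kcal/mol for the barrier in electronic energy above the complex of the two partners at ωB97M-V/def2-TZVP//B3LYP-D3(BJ)/def2-SVP in the gas phase came out 11.8 kcal/mol too low. The path computed for this step runs through the exo saddle point.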